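`[CH2:9](c1cccc([N+](=O)[O-])c1)[c:10]1n[nH]c([c:4]([c:6]1-[c:2]1[cH:7]c(cc[c:8]1[O:1]C)Cl)[Br:5])=O`

The part that moves is the bond C2-C6, which joins a chloro-methoxy benzene ring to a pyridazinone ring: `[CH2:9](c1cccc([N+](=O)[O-])c1)[c:10]1n[nH]c([c:4]([c:6]1-[c:2]1[cH:7]c(cc[c:8]1[O:1]C)Cl)[Br:5])=O`. No bond forms or breaks: this is a turn about the bond linking two aromatic rings, by way of the flat form. Our numbers on this board have a single origin. Structures and energies come from OrbMol v2, a neural network potential. We start by marking the atoms around the bond. Next to the axis, C10 bears a methylene carbon, C4 bears a bromine, C8 bears a methoxy group and C7 bears a hydrogen. That methylene carbon carries H9 and a nitrophenyl ring, a chlorine sits beside C7, and a carbonyl sits beside C4. In the flat form C8 lines up with C4, and C7 with C10.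

The forecaster placed the two rings almost perpendicular at the start, reasoning that any flattening pressed on both sides and that little conjugation rewarded it. The forecaster allowed a tilt away from square, as the two sides were unequal and the methoxy oxygen and H9 could settle into weak contacts. In the flat form, the passage of that oxygen by the bromine was judged the harder contact, with a large halogen meeting an oxygen whose lone pairs repelled it, and a swing of the methyl group was thought unable to remove the clash. On the other side, the forecaster let the benzylic group turn H9 towards H7, while noting that the chlorine held H7 inward and the carbonyl braced the bromine in the same way. Bending of both rings and stretching of C2-C6 were expected to absorb part of the strain. With such groups on the ortho positions, the forecaster concluded that the barrier would be high.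

Now we turn to the calculation and follow the geometry along the path. The twist about C2-C6 moves from about 75° through 7° in the transition structure to about 75°. At the saddle point the torsion angle C8-C2-C6-C10 comes to 175°. C2-C6 stays at 1.49 Å throughout. At the transition state the angle C2-C6-C10 comes to 118°; it is 119° at the start and 119° at the end. We take the bromine side first, then the hydrogen side. Where C8 passes C4, the nearest approach is O1···Br5 at 2.79 Å. Where C7 passes C10, H7···H9 closes to 1.85 Å in the transition structure. The guess of 83° for the twist at the start was about 8° too wide. Behind these geometries stands a reference method. The potential stands in for ωB97M-V in def2-TZVPD. Next we set the energy scale on the board. The measure is gas-phase electronic energy, from the starting form. The profile gives a barrier of 34.8 kcal/mol. The barrier is that of a single initial conformer. The second minimum sits 1.7 kcal/mol above the first, and the same profile gives a barrier of 33.1 kcal/mol for the way back. For the barrier the forecast stood at 27.0 kcal/mol, 7.8 kcal/mol too low. Only this passage was computed, not the one that brings C8 past C10.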